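The bonds to be made and broken are read off the drawn reaction, `COc1c(N2C[C@@H]3[C@@H](N)[C@@H]3C2)c(F)cc2c1N(C1CC1)C[C@H]([C@](OCC(F)(F)F)([O-:5])[NH+:3]1CCCC1)C2=O.c1cc[nH:4][c:8](=[O:6])c1>>COc1c(N2C[C@@H]3[C@@H](N)[C@@H]3C2)c(F)cc2c1N(C1CC1)C[C@H]([C@](OCC(F)(F)F)([OH:5])[N:3]1CCCC1)C2=O.c1cc[n:4][c:8]([OH:6])c1`: O5-H4 and H3-O6 form, N3-H3 and N4-H4 break. What happens here is a proton relay through 2-pyridone which converts a zwitterionic tetrahedral adduct into the neutral form. In the substrate one tetrahedral carbon carries O5, with a formal negative charge, N3, with a formal positive charge and H3, and a trifluoroethoxy group. The pyridone carries H4 on N4, and the neighbouring C8 bears O6 as a carbonyl oxygen. On the right-hand side O5 bears the former H4 and N3 is a neutral amine nitrogen, while O6 bears the former H3, N4 carries no hydrogen, and O6-C8 becomes single. H3 goes from N3 to O6, and H4 from N4 to O5. How long are the four bonds at the saddle point? Does each hydrogen there lie closer to its old partner or to its new one, and is the answer the same for both hydrogens? The two breaking bonds measure an N3-H3 distance of 1.04 Å in the path's first minimum and an N4-H4 distance of 1.05 Å at the path's reactant end. The two forming bonds measure an O5-H4 distance of 1.00 Å at the path's end and an H3-O6 distance of 1.01 Å at the product end of the path. Between these pictures, the saddle point shows 1.15 Å for O5-H4 and 1.48 Å for H3-O6 and 1.10 Å for N3-H3 and 1.35 Å for N4-H4 in the transition state. Wiberg bond orders are those of GFN2-xTB. What do the bond orders add for each hydrogen? Around H4 the computed structure has an O5-H4 bond order of 0.50 in the transition state and an N4-H4 bond order of 0.36. Around H3 it has an N3-H3 bond order of 0.69 and an H3-O6 bond order of 0.20. The carbonyl group of the pyridone appears with an O6-C8 bond order of 1.39. How high is the saddle point, and where does the step finish in energy? Values are gas-phase electronic energy, counted from the reactant-side minimum, save where noted; at the reactant end the molecules lie together as a single complex. The energies and geometries were computed with OrbMol v2, which is a neural network potential. The computation gives a barrier of 4.3 kcal/mol. For the overall change there is a reaction energy that comes to 0.3 kcal/mol between the path's two minima, with the products together as one complex. The barrier is that of one initial conformer. The potential stands in for ωB97M-V in def2-TZVPD. The energy of the saddle point was lowered by three tenths of a kcal/mol, to match DFT on similar steps.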